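The bonds to make and to break can be read straight off the drawing: `CC[C-:8]([CH:1]=[CH2:5])[N+:6]#[C:3]C>>CC[C:8]1=[CH:1][CH2:5][C:3](C)=[N:6]1`. As drawn, from left to right, this step is a 1,5-electrocyclisation of a C-vinyl nitrile ylide.

C3-C5 is the one bond to make, and the drawing shows no bond broken outright. The rest of the work is a reshuffling of bond types along the chain. On the left, `[CH2:5]=[CH:1][C-:8](CC)[N+:6]#[C:3]C` is an open chain of five atoms, with C5 at one end and C3 at the other. C5 is a terminal methylene, double-bonded to C1, and C1 carries one hydrogen. C8 sits next to C1 and carries the formal negative charge; it has no hydrogen and bears an ethyl group. N6, bonded to C8, carries the formal positive charge and a triple bond to C3. C3 bears a methyl group.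

To get to the right side, the two ends of the chain have to meet. C3-C5 forms. C1-C5 drops to a single bond. C8-C1 rises to a double bond. The triple bond at N6 ends up as a double bond. Counting hydrogens is quick: C1 has one on both sides and C5 has two on both sides, so no hydrogen moves. The ethyl and methyl groups stay where they are, on C8 and C3.

The product, `CC[C:8]1=[CH:1][CH2:5][C:3](C)=[N:6]1`, is a neutral five-membered ring holding one nitrogen. What is new in it is the methylene C5 as a ring member, tied to C3, and both formal charges are gone.

The geometries come from B3LYP-D3(BJ)/def2-SVP; the barriers, electronic energies in the gas phase, count from the reactant at its lowest located minimum. This step's barrier is 13.2 kcal/mol at B3LYP-D3(BJ)/def2-SVP and 12.4 kcal/mol at B3LYP-D3(BJ)/def2-TZVP: it moves by -0.8 kcal/mol. The class's own record, 65 steps computed alike: a median move of -0.7 kcal/mol, eight of ten from -1.2 kcal/mol to -0.5 kcal/mol: this step lies inside that span. A next step of this class computed alike: its barrier at B3LYP-D3(BJ)/def2-SVP plus the class's median, give or take 0.5 kcal/mol, is what to expect at B3LYP-D3(BJ)/def2-TZVP: it held in eight of ten or more of these steps. On this step itself 13.2 kcal/mol with the median added gives 12.5 kcal/mol, 0.1 kcal/mol from the 12.4 kcal/mol at B3LYP-D3(BJ)/def2-TZVP: within that allowance; without the median added the miss is 0.8 kcal/mol; this step is itself among the 65 steps counted.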